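`Br[C:7]#[N+:1][O-:5].CC(=O)/[CH:3]=[CH:2]/Cl`

Look at what stays the same in both reactions. The partner with the double bond is always `CC(=O)/[CH:3]=[CH:2]/Cl`, with the chlorine on C2 and the acetyl group on C3. The other partner always brings the chain C7, N1, O5, with N1 in the middle. Two bonds form, C7-C2 and O5-C3, and a ring of five atoms closes. C2-C3 drops to a single bond, and C7-N1 drops from a triple to a double bond.

What changes, then? One group only: the substituent on C7, which is bromine in `[O-:5][N+:1]#[C:7]Br` and a cyano group in `N#CC#[N+][O-]`. You will notice that this group stands on an atom that gains a bond. So ask yourself three things. What does the swap do to the barrier? What happens at the new bond on that carbon? And does anything reach the oxygen end of the chain?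

Take the barrier now. For the energies, unless something else is named, an energy here is an electronic energy at ωB97M-V/def2-TZVP on geometries from B3LYP-D3(BJ)/def2-SVP in the gas phase, and a barrier is counted from the separated molecules. In the calculation, going from the cyano member to the bromo member lowers the barrier in electronic energy above the separated molecules at ωB97M-V/def2-TZVP//B3LYP-D3(BJ)/def2-SVP in the gas phase by 4.2 kcal/mol, from 13.2 kcal/mol to 9.0 kcal/mol.

Now go to the two saddle points. The varied group stands on C7. The next bond to ask about is C7-C2. The optimised structures have C7-C2 at 2.14 Å at the transition state of the cyano member, and C7-C2 at 2.17 Å at the transition state of the bromo member.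

Fix your terms now: the bond orders are of Wiberg's kind, in the IAO basis and the charges are IAO charges, at B3LYP-D3(BJ)/def2-SVP. And what about the other new bond, O5-C3, and the atoms C2 and C3? The two members are about the same in the O5-C3 distance, the charge on C2 and the charge on C3, all at the transition state.

Where do the charges part, then? Start on the carbon that carries the group: the charge on C7 at the transition state of the cyano member, 0.01 e, is more positive than that at the transition state of the bromo member, -0.10 e. Then move to the oxygen end of the chain, where the charge on O5 at the transition state of the bromo member, -0.29 e, is more negative than that at the transition state of the cyano member, -0.25 e.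

Where on the path do these saddle points stand? The transition state is early in both members.

And where does the step end? The reaction energy in electronic energy between the separate, relaxed molecules of the two sides at ωB97M-V/def2-TZVP//B3LYP-D3(BJ)/def2-SVP in the gas phase for the cyano member, -48.0 kcal/mol, is higher than that for the bromo member, -54.2 kcal/mol.

Now set a second pair of barriers beside the pair you began with: the barrier in electronic energy above the separated molecules at B3LYP-D3(BJ)/def2-SVP in the gas phase for the cyano member, 9.8 kcal/mol, is higher than that for the bromo member, 4.2 kcal/mol.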